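The question is which bonds change when the three-atom chain `C[N-:1][N+:6]#[C:2]C(F)(F)F` meets the alkene `[CH2:9]=[C:7](C)C`, and how high the barrier of that step is.

The chain runs N1, N6, C2. N1 carries a methyl group and the formal negative charge. N6, in the middle, carries the formal positive charge and has no substituent of its own. C2 is joined to N6 by a triple bond and carries the trifluoromethyl group. In the alkene, a double bond joins C7 to C9; C7 carries two methyl groups, and C9 is a methylene end with two hydrogens. On the chain both ends bear a group, and on the alkene only C7 does.

The reaction as drawn is `C[N-:1][N+:6]#[C:2]C(F)(F)F.C[C:7](C)=[CH2:9]>>C[N:1]1[N:6]=[C:2](C(F)(F)F)[C:7](C)(C)[CH2:9]1`.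

Now set the two sides against each other. C2 is bonded to C7 in the product, and N1 is bonded to C9, so two bonds form: C2-C7 and N1-C9. The carbon bearing the trifluoromethyl group therefore meets the carbon bearing the two methyl groups, and the nitrogen bearing its methyl group meets the methylene end. C2-N6 drops to a double bond, and C7-C9 drops to a single bond. The new bonds close the five-membered ring of the product `C[N:1]1[CH2:9][C:7](C)(C)[C:2](C(F)(F)F)=[N:6]1`, which runs N1, N6, C2, C7, C9 and back to N1. In that ring C7 holds both methyl groups, C9 stands as a methylene between C7 and N1, and C2 keeps the trifluoromethyl group. The formal charges on N1 and N6 are gone as drawn, and no hydrogen moves from one atom to another. At the saddle point the reacting atoms form a ring of five atoms.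

No structure was relaxed in a solvent: each number there rests on single points at the gas-phase geometries and is set against the gas phase; energies are electronic, at B3LYP-D3(BJ)/def2-SVP, the barrier counted from the complex of the two partners; 0.5 kcal/mol or less counts as about the same.

The calculation finds a barrier of 10.5 kcal/mol in the gas phase.

The conductor-like model raises the barrier by 1.1 kcal/mol in acetonitrile and raises it by 0.6 kcal/mol in toluene.

SMD raises the barrier by 1.5 kcal/mol in acetonitrile and raises it by 0.9 kcal/mol in toluene.

Which of the two continuum models is used, the conductor-like one or SMD, moves the barrier by no more than 0.5 kcal/mol for either solvent.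

Charges are IAO charges.

The labelled atoms are N1, N6 and C2 of the chain and C7 and C9 of the alkene; at them C2-C7 and N1-C9 form, C2-N6 drops to a double bond and C7-C9 drops to a single bond.

At the transition state the labelled atoms bear 0.24 e less charge, signs aside, than at the reactant end of the path.

In every 100 steps computed alike whose labelled atoms bear over 0.10 e less charge, signs aside, at the transition state, acetonitrile in the conductor-like model lowers the barrier in 31, raises it in 34 and leaves it about the same in 35: this step belongs to the 34 with the higher barrier; in SMD acetonitrile raises this step's barrier.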